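In `C[C:8](c1ccccc1)=[N+:7]=[N-:2].[CH2:5]=[CH2:4]>>C[C@:8]1(c2ccccc2)[N:7]=[N:2][CH2:4][CH2:5]1`, the bonds to be made are C8-C5 and N2-C4, and the double bonds C8-N7 and C5-C4 each drop to a single bond.

The step drawn here, read from left to right, is a 1,3-dipolar cycloaddition of a diazo compound to an alkene.

The diazo compound `C[C:8](=[N+:7]=[N-:2])c1ccccc1` carries its diazo group on C8, and C8 also bears a methyl group and a phenyl group. The chain of that diazo group runs C8, N7, N2, with a formal positive charge on N7 and a formal negative charge on N2. The partner `[CH2:5]=[CH2:4]` is ethene: two methylene carbons, C5 and C4, joined by a double bond. The product `C[C@@:8]1(c2ccccc2)[CH2:5][CH2:4][N:2]=[N:7]1` is one neutral molecule, a five-membered ring that runs C8, N7, N2, C4, C5 and closes back on C8. Neither formal charge remains in it. N7 and N2 are joined by a double bond and carry no hydrogen, while C4 and C5 are the two methylene members of the ring. C8 has four different neighbours in the product: N7, C5, the methyl carbon and the attached carbon of the phenyl group. It is a stereocentre, and the drawing gives one configuration there.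

The energies are electronic, in the gas phase; the geometries come from B3LYP-D3(BJ)/def2-SVP and stay the same at both levels; each reaction energy is taken between the separate, relaxed molecules of the two sides. The reaction energy of this step is -24.7 kcal/mol at B3LYP/def2-SVP, -31.1 kcal/mol at B3LYP-D3(BJ)/def2-SVP; the shift is -6.4 kcal/mol. In this class, with 719 steps counted, the same change of level shifts the reaction energy by -7.8 kcal/mol in the median, by -9.7 kcal/mol to -6.3 kcal/mol in eight of ten; among those counted, this step lies inside that span. For a further step in this class, take 7.8 kcal/mol off the value at B3LYP/def2-SVP, and the result estimates that step's reaction energy at B3LYP-D3(BJ)/def2-SVP, usually to within 1.9 kcal/mol, that span's farthest reach from its median; such a margin covers the move from one level to the other and says nothing of the error left at the second. This step by the rule: -24.7 kcal/mol less 7.8 kcal/mol comes to -32.5 kcal/mol; the value computed at B3LYP-D3(BJ)/def2-SVP is -31.1 kcal/mol; the difference, 1.4 kcal/mol, is inside the margin.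

How often such an estimate holds was counted on some computed cases of the class; for further cases it may hold less often.

On the same geometries the more reliable ωB97M-V/def2-TZVP gives this step a reaction energy of -38.3 kcal/mol.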